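Two drawings open the account: `[H]/N=[C:1]1\O[NH:4][CH:11](O)[CH2:10]1>>O[CH:11]=[CH2:10].[H]/N=[C:1]1\O[NH:4]1` is the first reaction, and `C[CH2:3][NH:2][C:9](=O)[CH3:5]>>C[CH3:3].O=[C:9]=[N:2][CH3:5]` is the second reaction.

The first reaction starts from a ring of five atoms. Going round it, the ring atoms are C1, the ring oxygen, N4, C11 and C10. C1 carries an imine group outside the ring, a doubly bonded nitrogen with its hydrogen. N4 bears a hydrogen of its own and is joined to the ring oxygen on one side and to C11 on the other. C11 carries a hydroxyl group and a hydrogen, and C10 is the methylene group joined to both C11 and C1.

Two ring bonds are lost: C10-C1 breaks and C11-N4 breaks. One new bond appears: N4-C1 forms, between the ring nitrogen and the imine carbon. C11-C10 rises to a double bond. All of these changes lie among the four atoms C1, N4, C11 and C10. Seen from the ring nitrogen, N4 exchanges C11 for C1 as a neighbour. Seen from the imine carbon, C1 exchanges C10 for N4.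

The two-carbon unit of C11 and C10 ends as vinyl alcohol, with the hydroxyl group on C11 and a carbon-carbon double bond in place of the old single bond. C1, the ring oxygen and N4 end in a new ring of three atoms, and the imine group remains on C1. The ring oxygen keeps both of its neighbours, C1 and N4. Hydrogens sit on the imine nitrogen, on N4, on C11, on the hydroxyl oxygen and on C10, and each of them keeps its atom through the change.

All barriers here stand at ωB97M-V/def2-TZVP on geometries from B3LYP-D3(BJ)/def2-SVP in the gas phase; each barrier is counted from the minimum at the reactant end of the path. A frequency calculation at B3LYP-D3(BJ)/def2-SVP gives the zero-point and thermal terms; the temperature is 298.15 K. For the first reaction, in kcal/mol: 93.5 in electronic energy, 89.7 with zero-point energy, 89.9 as an enthalpy, 89.6 as a free energy (harmonic, 1 atm), 89.5 as a free energy (low modes after Grimme, 1 M).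

The second reaction starts from an open-chain amide. At its centre stands the carbonyl carbon C9, which bears the oxygen, the methyl group C5 and the amide nitrogen N2. N2 carries H2 and the ethyl group, whose methylene carbon is C3.

Three bonds are lost: N2-H2 breaks, C9-C5 breaks and C3-N2 breaks. Two new bonds appear: C3-H2 forms, and N2-C5 forms. N2-C9 rises to a double bond. In the drawing H2 moves from N2 to C3, and the methyl group C5 moves from C9 to N2.

The ethyl group, with the former H2 now on C3, ends as ethane. C9 ends with double bonds to its oxygen and to N2, and N2 carries the methyl group: the second product is methyl isocyanate. The carbonyl oxygen keeps its place on C9 through the change. The remaining hydrogens sit on the ethyl group and on C5, and they keep their atoms.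

The barrier of the second reaction, kind by kind, in kcal/mol: 94.3 (electronic energy), 88.7 (with zero-point energy), 89.0 (enthalpy), 89.1 (free energy, harmonic, 1 atm), 88.6 (free energy, low modes after Grimme, 1 M). From 1 atm to 1 M neither free-energy barrier moves: in each reaction one species becomes one saddle point. Apart from the standard state, the last step moves the first reaction's barrier by about 0.0 and the second's by about -0.5 kcal/mol: the low modes' treatment after Grimme.

The two drawings share a motif. In each reaction a nitrogen exchanges one carbon neighbour for another, a carbon-carbon bond is lost, and a double bond appears between atoms that were singly bonded at the start. Every oxygen atom in both drawings keeps its neighbours. The drawings part in their shape: the first reaction runs from a ring of five atoms to a ring of three atoms, and the second reaction runs through open chains alone. The new double bond joins carbon to carbon in the first reaction and nitrogen to carbon in the second. The first reactant holds three carbon atoms, two nitrogen atoms and two oxygen atoms; the second holds four carbon atoms and one each of nitrogen and oxygen.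

Read across both drawings, in the second reaction a hydrogen is among the atoms whose bonds form or break, in the first reaction none is; both start from one molecule and end as more than one; the two are paired because their electronic barriers lie within 5.0 kcal/mol, their heavy atoms within three, they share no molecule and are not of one class. In electronic energy and in free energy (low modes after Grimme, 1 M) alike the two barriers lie within 1.0 kcal/mol of each other. Zero-point energy changes the first reaction's barrier less the second's by +1.8, the step to enthalpy by -0.1, the step to free energy by -0.4 and the last step by +0.4 kcal/mol: +1.7 kcal/mol in all, from -0.8 kcal/mol in electronic energy to +0.9 kcal/mol in free energy (low modes after Grimme, 1 M); a plus raises the first reaction's barrier against the second's. No other step moves the gap as far as zero-point energy does; in 81 of every 100 pairs of this kind (a hydrogen at the changing bonds in one reaction alone; both from one molecule to more than one) chosen as this one is, computed alike, in which one step leads at all, the same step leads. With zero-point energy the second reaction's barrier changes by -5.6 and the first reaction's by -3.8 kcal/mol: the lower step is the second reaction's.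

In the second reaction N2-H2 breaks at the amide nitrogen, the atom that in the drawing also carries the ethyl group and the carbonyl carbon C9. The drawings show six bonds to hydrogen at the start of the first reaction and nine at the start of the second. Above 2,500 cm-1 the first reaction has six modes in the reactant and six at the saddle point, the second nine and eight; in both the first count equals the number of bonds to hydrogen atoms; in the second reaction one bond to hydrogen breaks, N2-H2, and one such mode is missing at the saddle point; in the first reaction none breaks and none is missing. The first reaction's zero-point step has +0.1 from the modes above 2,500 cm-1 and -3.9 kcal/mol from all other modes together, the second's -5.0 and -0.6 kcal/mol: the part of the modes above 2,500 cm-1 is the lower in the second reaction. In this pair, as in 82 of 100 of its kind, the lower zero-point step is that of the reaction with a hydrogen among the atoms whose bonds form or break; here every pair of the kind is counted, whichever step leads, and only the two zero-point steps are compared. The modes above 2,500 cm-1 are the stretches of the bonds to hydrogen; in the second reaction the hydrogen whose bond breaks has no such stretch at the saddle point, and that stretch's zero-point energy comes off the barrier; of the gap of 5.1 kcal/mol that the modes above 2,500 cm-1 put between the two zero-point steps, all other modes together close 3.3 kcal/mol again.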